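Two bonds have to break in `CC(=O)c1ccc([C@H:3]2[CH:5]=[CH:8][CH2:1][S@:9](=O)[O:6]2)cc1>>CC(=O)c1ccc(/[CH:3]=[CH:5]/[CH:8]=[CH2:1])cc1.O=[S:9]=[O:6]`: C1-S9 and C3-O6. No new link joins atoms that were apart. The making happens in bonds already there: C1-C8 rises to a double bond, C5-C3 rises to a double bond and O6-S9 rises to a double bond, while C8-C5 drops to a single bond. C3 carries the aryl ring with its acetyl group, and S9 carries the second oxygen.

As drawn, from left to right, this step is a retro-hetero-Diels-Alder loss of sulfur dioxide from a sultine to a diene.

The saddle point and the minima on both sides were optimised at B3LYP-D3(BJ)/def2-SVP in the gas phase, and every other level here is a single point on those structures. At that saddle point the reacting atoms form a ring of six atoms, and the shape is exo. Before anyone plans around this step, two things are open. How high is the barrier to losing sulfur dioxide, and is the step uphill or downhill? And how far do those two numbers differ from one level to the next?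

Unless something else is named, an energy here is an electronic energy at B3LYP-D3(BJ)/def2-SVP in the gas phase, and a barrier is counted from the reactant at its lowest located minimum. For the climb out of the sultine, the calculation gives a 15.6 kcal/mol barrier in electronic energy above the reactant at its lowest located minimum at B3LYP-D3(BJ)/def2-SVP in the gas phase. The whole step carries a 9.0 kcal/mol reaction energy in electronic energy between the separate, relaxed molecules of the two sides at B3LYP-D3(BJ)/def2-SVP in the gas phase.

Now the single points, one at a time, with B3LYP/def2-SVP at the start. The sultine here has a 15.8 kcal/mol barrier in electronic energy above the reactant at its lowest located minimum at B3LYP/def2-SVP//B3LYP-D3(BJ)/def2-SVP in the gas phase. For the whole step there is a 1.3 kcal/mol reaction energy in electronic energy between the separate, relaxed molecules of the two sides at B3LYP/def2-SVP//B3LYP-D3(BJ)/def2-SVP in the gas phase. Against the starting figure, in electronic energy in the gas phase, the change from B3LYP-D3(BJ)/def2-SVP to B3LYP/def2-SVP//B3LYP-D3(BJ)/def2-SVP moves the barrier, counted from the reactant at its lowest located minimum, by 0.2 kcal/mol, which counts as about the same.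

What about another basis set, B3LYP-D3(BJ)/def2-TZVP? The climb comes out as a 10.8 kcal/mol barrier in electronic energy above the reactant at its lowest located minimum at B3LYP-D3(BJ)/def2-TZVP//B3LYP-D3(BJ)/def2-SVP in the gas phase. The step itself carries a -1.3 kcal/mol reaction energy in electronic energy between the separate, relaxed molecules of the two sides at B3LYP-D3(BJ)/def2-TZVP//B3LYP-D3(BJ)/def2-SVP in the gas phase. Set beside the starting figure, in electronic energy in the gas phase, the change from B3LYP-D3(BJ)/def2-SVP to B3LYP-D3(BJ)/def2-TZVP//B3LYP-D3(BJ)/def2-SVP lowers the barrier, counted from the reactant at its lowest located minimum, by 4.8 kcal/mol.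

Next comes a new name, ωB97X-D/def2-SVP. The sultine now shows a 24.4 kcal/mol barrier in electronic energy above the reactant at its lowest located minimum at ωB97X-D/def2-SVP//B3LYP-D3(BJ)/def2-SVP in the gas phase. The step carries a 12.4 kcal/mol reaction energy in electronic energy between the separate, relaxed molecules of the two sides at ωB97X-D/def2-SVP//B3LYP-D3(BJ)/def2-SVP in the gas phase. As a shift, in electronic energy in the gas phase, the change from B3LYP-D3(BJ)/def2-SVP to ωB97X-D/def2-SVP//B3LYP-D3(BJ)/def2-SVP raises the barrier, counted from the reactant at its lowest located minimum, by 8.7 kcal/mol.

What does that name give with another basis set, ωB97X-D/6-311+G(d,p)? The climb stands at a 21.7 kcal/mol barrier in electronic energy above the reactant at its lowest located minimum at ωB97X-D/6-311+G(d,p)//B3LYP-D3(BJ)/def2-SVP in the gas phase. The step stands at an 8.9 kcal/mol reaction energy in electronic energy between the separate, relaxed molecules of the two sides at ωB97X-D/6-311+G(d,p)//B3LYP-D3(BJ)/def2-SVP in the gas phase. As a shift, in electronic energy in the gas phase, the change from B3LYP-D3(BJ)/def2-SVP to ωB97X-D/6-311+G(d,p)//B3LYP-D3(BJ)/def2-SVP raises the barrier, counted from the reactant at its lowest located minimum, by 6.1 kcal/mol.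

One level remains, M06-2X/def2-TZVP. Here the sultine has a 21.4 kcal/mol barrier in electronic energy above the reactant at its lowest located minimum at M06-2X/def2-TZVP//B3LYP-D3(BJ)/def2-SVP in the gas phase. The step comes with a 6.9 kcal/mol reaction energy in electronic energy between the separate, relaxed molecules of the two sides at M06-2X/def2-TZVP//B3LYP-D3(BJ)/def2-SVP in the gas phase. The shift closes the series: in electronic energy in the gas phase, the change from B3LYP-D3(BJ)/def2-SVP to M06-2X/def2-TZVP//B3LYP-D3(BJ)/def2-SVP raises the barrier, counted from the reactant at its lowest located minimum, by 5.8 kcal/mol.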